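`c1ccc([C:4]#[C:6][CH2:8][O:9][CH:5]=[CH2:7])cc1`

Six reacting atoms, C4, C6, C8, O9, C5 and C7, make up the ring in which the bonds change at the saddle point of the step `c1ccc([C:4]#[C:6][CH2:8][O:9][CH:5]=[CH2:7])cc1>>c1ccc([C:4]([CH2:7][CH:5]=[O:9])=[C:6]=[CH2:8])cc1`. As drawn, from left to right, this step is a propargyl Claisen-type [3,3]-sigmatropic rearrangement to an allene.

The reactant `[CH2:7]=[CH:5][O:9][CH2:8][C:6]#[C:4]c1ccccc1` is an ether in which O9 joins a propargyl chain to a vinyl group. In the chain, C4 carries the phenyl group and is triply bonded to C6. C6 bears no hydrogen and has C8 as its other neighbour, and C8 is a methylene carbon bonded to O9. On the other side of the oxygen, C5 bears one hydrogen and is doubly bonded to C7, a terminal methylene carbon. C4 and C7, the two ends of this sequence of atoms, are unbonded in the reactant.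

The step joins these two ends: the new bond C7-C4 forms. At the other side of the sequence, O9-C8 breaks, which separates the propargyl carbon C8 from the oxygen. C5-O9 rises to a double bond, and C7-C5 drops to a single bond. C8-C6 rises to a double bond, and the triple bond C6-C4 becomes a double bond. No hydrogen moves: C5 holds one, C7 and C8 hold two each in both structures. None of the bonds within the phenyl group changes.

The product `[CH2:8]=[C:6]=[C:4]([CH2:7][CH:5]=[O:9])c1ccccc1` is an isomer of the reactant with two new functions: an aldehyde group at C5 and an allene unit running from C4 through C6 to the terminal methylene carbon C8. C4 now bears the phenyl group and C7, a methylene carbon that links it to the aldehyde carbon.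

In this class one molecule passes through the saddle point; level, geometries and harmonic frequencies: B3LYP-D3(BJ)/def2-SVP, gas phase; both barriers count from the reactant at its lowest located minimum. The energy that vibrations keep at absolute zero, the zero-point energy, differs between starting point and saddle point: that difference is added. In electronic energy 29.5 kcal/mol, with zero-point energy 27.4 kcal/mol: this reaction's correction comes to -2.1 kcal/mol. Four in five of 177 counted reactions of the class show a correction from -2.0 kcal/mol to -1.1 kcal/mol, median -1.8 kcal/mol. Among these reactions a correction of -1.8 kcal/mol brought the electronic barrier to the one with zero-point energy, within a margin of 0.7 kcal/mol, in at least four cases in five. For this reaction the median correction gives 27.7 kcal/mol, the computed barrier 27.4 kcal/mol: a gap of 0.3 kcal/mol, inside the margin.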